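The bonds that have to be made and broken carry their atom labels in the reaction `CC(C)[C:3]([C:10](C)=[O:1])=[C:7]=[O:9].C1C[C:2](=[O:8])C1>>CC(C)[C:3]1=[C:10](C)[O:1][C:2]2(CCC2)[O:8][C:7]1=[O:9]`. The step drawn here, read from left to right, is a [4+2] cycloaddition of an alpha-oxoketene with a carbonyl compound to a 1,3-dioxin-4-one. Two new bonds are required, O1-C2 and C7-O8, and no pair of atoms parts, so every other change is a change of bond order between atoms that stay joined. One reactant, `C[C:10](=[O:1])[C:3](=[C:7]=[O:9])C(C)C`, is a ketene: C3 is doubly bonded to C7, and C7 is doubly bonded to O9. C3 also bears an isopropyl group and the acetyl carbon C10, which carries a methyl group and the carbonyl oxygen O1. O1, C10, C3 and C7 thus form an unbranched chain of four atoms within the molecule, with O1 and C7 at its ends. The partner, `[O:8]=[C:2]1CCC1`, is cyclobutanone, a four-membered carbocycle in which the carbonyl carbon C2 is doubly bonded to O8 and carries two ring methylene groups. O1 bonds to C2, and O8 bonds to C7, the central carbon of the ketene. O1-C10 drops to a single bond, C10-C3 rises to a double bond, C3-C7 drops to a single bond, and C2-O8 drops to a single bond. The product, `C[C:10]1=[C:3](C(C)C)[C:7](=[O:9])[O:8][C:2]2(CCC2)[O:1]1`, contains a new six-membered ring made of C3, C10, O1, C2, O8 and C7. In it, C2 bears two ring oxygens and is the spiro centre shared with the cyclobutane ring, and the drawing shows O9 as the carbonyl oxygen on C7. The geometries come from B3LYP-D3(BJ)/def2-SVP; the barriers, electronic energies in the gas phase, count from the separated molecules. The barrier of this step: 9.2 kcal/mol at M06-2X/def2-TZVP; 7.4 kcal/mol at ωB97M-V/def2-TZVP; the move, -1.8 kcal/mol. Among the 43 steps of its class computed alike the median move is -1.6 kcal/mol; between -2.1 kcal/mol and -1.3 kcal/mol lie eight of ten: this step lies inside that span. For a next step of this class computed alike: add the class's median to the barrier at M06-2X/def2-TZVP and allow for 0.5 kcal/mol: so near the sum came to the barrier at ωB97M-V/def2-TZVP in eight of ten or more of these steps. For this step too the sum came within the allowance: 7.6 kcal/mol, 0.2 kcal/mol from its barrier at ωB97M-V/def2-TZVP.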